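`C[N:3]([C-:4]=[NH2+])[CH2:2]C.C#[CH:6]>>C/[N:3]=[CH:4]\N.C#[C:6][CH2:2]C` Of the three places along this path, at which is the terminal carbon of the alkyne, the one that gives up its hydrogen, most negative?

As for the two molecules, partner A is `C[CH2:2][N:3](C)[C-:4]=[NH2+]`, which bears C2, N3 and C4, and partner B is `C#[CH:6]`, which bears C6 and H6. As drawn, partner A is an amine nitrogen bearing a methyl group, an ethyl group and a formally negative carbon that is doubly bonded to a positive amino group; partner B is the plain alkyne. C4-H6 and C2-C6 form, C6-H6 and C2-N3 break.

In the calculation, where the path begins and where it ends, the molecules lie side by side in one complex.

The IAO charges on the named atoms, at B3LYP-D3(BJ)/def2-SVP, in e, each at the reactant end of the path, at the transition state and at the product end: C4 -0.14, 0.15, 0.13; H6 0.19, 0.18, 0.14; C6 -0.20, -0.37, -0.01; C2 -0.11, -0.08, -0.25; N3 -0.12, -0.24, -0.37.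

C6 is the alkyne carbon that trades its hydrogen for the methylene carbon of the ethyl group, and at the transition state C6 is more negative than at the reactant end of the path, by 0.17 e, and than at the product end, by 0.36 e. C4 is the carbon drawn with the formal negative charge, set between the amine nitrogen and the positive amino group; among the named atoms C4 has become more positive by 0.29 e on the way to the transition state, more than any other. For the whole molecule that holds C4, partner A as a whole bears a net charge of +0.38 e at the transition state: it has given up that much negative charge to the other partner.

The Wiberg bond orders (IAO basis, at B3LYP-D3(BJ)/def2-SVP) of the bonds that change, again at the reactant end of the path, the transition state and the product end: C4-H6 0.07, 0.80, 0.92; C2-C6 0.00, 0.43, 1.07; C6-H6 0.87, 0.12, 0.00; C2-N3 0.97, 0.39, 0.01; C4-N3 1.42, 1.69, 1.77; the bond from C4 to the amino group, whose Wiberg orders are not given here, also changes, from double to single as drawn.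

C2-C6 makes up 51% of the stretching of the four forming and breaking bonds in the transition state's imaginary mode (567i cm-1): the largest share.

Reactant end of the path, transition state, product end: in that order, the sum of the Wiberg orders of the changing bonds that end at one atom: C6 (C2-C6 and C6-H6): 0.87, 0.55, 1.07, the transition state's the lowest of the three; C4 (C4-H6 and C4-N3): 1.49, 2.49, 2.69, the transition state's neither the lowest nor the highest of the three by as much as 0.10.

Of every 100 named atoms, in the steps computed for this set as this one was, that have two or more changing bonds and are more negative at the transition state than at either end of the path, the sum of these bonds' orders is lowest at the transition state, by 0.10 or more against both ends, in 95, neither lowest nor highest by that much in 5, and highest in 0; C6 is one of the 95 with the lowest sum at the transition state.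

For moving the ethyl group from N3 onto the alkyne, the computed path has a 69.1 kcal/mol barrier in electronic energy above the separated molecules at ωB97M-V/def2-TZVP//B3LYP-D3(BJ)/def2-SVP in the gas phase.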